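`Fc1ccc([C:2](CCn2ccnc2)=[O:6])c2ccccc12.[RuH2:5]<-1<-2(<-[C-]#[O+])<-[P](C)(C)CC[NH:1]2CC[P]1(C)C`

Both sides of the step keep the fused rings with their fluorine, the chain that ends in a nitrogen ring, and the unnamed hydride on Ru5. You asked what it costs H5 to leave the metal for the ketone, and the answer starts from the drawing: `Fc1ccc([C:2](CCn2ccnc2)=[O:6])c2ccccc12.[RuH2:5]<-1<-2(<-[C-]#[O+])<-[P](C)(C)CC[NH:1]2CC[P]1(C)C>>Fc1ccc([C@@H:2](CCn2ccnc2)[O-:6])c2ccccc12.[RuH+:5]<-1<-2(<-[C-]#[O+])<-[NH:1](CC[P]2(C)C)CC[P]1(C)C`. What happens here is a hydride transfer from ruthenium to a carbonyl carbon, which gives an ion pair. As drawn, C2-H5 forms, and Ru5-H5 breaks. The neural network potential OrbMol v2 yielded the energies and structures. Read the metal side first: the ligands on Ru5 at the start include carbon monoxide and an amine pincer with two dimethylphosphino arms. Arrows in the drawing mark ligands that give both electrons of the bond. On the other partner, C2 carries O6, the fused rings and the chain, while on the metal side N1 carries H1. At the start the two molecules make up a single complex.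

The forecaster was given the structures, the type of step, the method and a remark on the start, but no number. The forecaster judged H5 the more labile hydride, as the other hydride lay opposite it and loosened its hold, and it reasoned that the electron-rich phosphine arms and the amine donor pushed still more density onto H5 while the carbon monoxide withdrew only moderately. On the ketone it expected only mild effects, a little stabilisation from the ring system and a mild inductive pull from the fluorine, and it reasoned that the real help came from H1, which should reach O6 and steady the growing negative charge in an outer-sphere approach. It judged the flexible arm a minor matter, though its nitrogen ring could compete for H1 at the start and add a small cost. It expected a low barrier, as the tight contact between the alkoxide and H1 offset the price of separating charge in the gas phase. It put the ion pair slightly uphill, reasoning that the ions had no surroundings to comfort them, yet O6 stayed held by H1, lay near the cationic metal fragment and might gain from the open metal site. It pictured a fairly late saddle point, with H5 still substantially held by Ru5 and C2-H5 well above a finished bond.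

Now for the calculation itself. OrbMol v2 imitates ωB97M-V/def2-TZVPD; a small network taught at this level on like steps corrected the electronic energies. Electronic energies include no zero-point energy, while a hydrogen moves in this step. Barriers count from the starting form, as gas-phase electronic energy. H5 crosses over an activation barrier of 4.5 kcal/mol. One conformer and arrangement of the partners was followed, and a lower one is not ruled out. The guess for the barrier, 9.0 kcal/mol, ended up 4.5 kcal/mol too high. The second minimum sits 2.6 kcal/mol below the first. For end minus start the guess stood at 3.0 kcal/mol, 5.6 kcal/mol too high. The end form then faces a return barrier of 7.1 kcal/mol. Picture the saddle point itself, with H5 shared between C2 and Ru5. At the transition state C2-H5 stands at 1.69 Å, and on C2-H5 at the transition state the forecaster named 1.60 Å, which is 0.09 Å too short. At the saddle point Ru5-H5 comes to 1.76 Å, and on Ru5-H5 in the transition structure the forecaster offered 1.82 Å, which is 0.06 Å too long. O6···H1 is 1.80 Å at the saddle, and N1-H1 reads 1.03 Å at the transition state. At the saddle point the angle N1-H1-O6 comes to 162°, and the angle Ru5-H5-C2 measures 150° in the transition structure. O6-C2 reads 1.25 Å at the saddle point, and Ru5-N1 measures 2.18 Å at the saddle. Follow the step to its end. At the end H1 is still on N1 and holds O6, and the two ions lie together as a pair. The drawing omits it, but at the end H5 is still held by Ru5 as well. Bond lengths at the start and the end are left out, as too few were checked.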